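In `COC(=O)O[C@@H:8](C)[C:7](=O)[CH:4]=[N+:9]=[N-:5]` the carbon C8 is a stereocentre that carries a hydrogen, a methyl group and the oxygen of a methyl carbonate group. Its fourth bond runs to C7, the ketone carbonyl carbon. On its other side C7 is bonded to C4, which bears one hydrogen and the diazo group. Within that group N9 is the inner nitrogen, with the formal positive charge, and N5 is the terminal nitrogen, with the formal negative charge. The step as drawn is `COC(=O)O[C@@H:8](C)[C:7](=O)[CH:4]=[N+:9]=[N-:5]>>COC(=O)O[C@@H:8](C)[CH:4]=[C:7]=O.[N:9]#[N:5]`. One molecule enters and two leave: `COC(=O)O[C@@H](C)C=C=O` and `N#N`.

Reading the labels across the arrow, C8 stands on C7 in the reactant and on C4 in the product, so the carbon with the methyl and carbonate groups has shifted by one position along the chain. C8-C4 forms and C8-C7 breaks. C8 thus exchanges one carbon partner for another, and it keeps its hydrogen, its methyl group and its carbonate oxygen. C4-N9 breaks, and C4 exchanges nitrogen for carbon. The two nitrogens depart as dinitrogen, and N9-N5 rises to a triple bond. C7-C4 rises to a double bond, and C4 and C7 become the two carbons of a ketene: C7 keeps its oxygen, and C4 keeps its hydrogen and now carries C8. C4 takes part in three of the five changes. Both products are drawn without formal charges. No bond inside the carbonate group or the methyl group is among those that change. The question now is how high the barrier of this step is.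

Energies are electronic, at B3LYP-D3(BJ)/def2-SVP; the barrier is counted from the minimum at the reactant end of the path; each number in a solvent rests on single points at the gas-phase geometries and is set against the gas phase; 0.5 kcal/mol or less counts as about the same. For this rearrangement the calculation gives a barrier of 43.8 kcal/mol in the gas phase. The conductor-like model lowers the barrier by 0.5 kcal/mol in acetonitrile and lowers it by 0.3 kcal/mol in toluene: both count as about the same as in the gas phase. SMD raises the barrier by 0.2 kcal/mol in acetonitrile and raises it by 0.8 kcal/mol in toluene: the first counts as about the same as in the gas phase. The two continuum models part most for toluene: SMD gives a barrier 1.1 kcal/mol higher than the conductor-like model. The charges are IAO charges. The labelled atoms are, as drawn, the stereocentre C8, the carbonyl carbon C7, the diazo carbon C4 and the two diazo nitrogens N9 and N5: C8-C7 and C4-N9 break, C8-C4 forms, and C7-C4 and N9-N5 rise in bond order. At the transition state the labelled atoms bear 0.31 e less charge, signs aside, than at the reactant end of the path. In every 100 steps computed alike whose labelled atoms bear over 0.10 e less charge, signs aside, at the transition state, acetonitrile in the conductor-like model lowers the barrier in 31, raises it in 33 and leaves it about the same in 36: this step belongs to the 36 with about the same barrier; in SMD acetonitrile leaves this step's barrier about the same. With the geometries unchanged, a better level, ωB97M-V/def2-TZVP, gives this step a gas-phase barrier of 35.0 kcal/mol.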